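I read the two structures as drawn. The amino member is `C[C:8]1=[C:6](C)[N:5](N)[CH2:2]O1`, the methyl member `C[C:8]1=[C:6](C)[N:5](C)[CH2:2]O1`. Both are five-membered rings. In each ring N5 is bonded to C2 and to C6. C6 and C8 share the ring double bond, and each carries a methyl group. C2 is a methylene between N5 and the ring oxygen, and that oxygen is also bonded to C8.

Now the products, `C[C:8]1(/[C:6](C)=[N:5]/N)O[CH2:2]1` and `C[C:8]1(/[C:6](C)=[N:5]/C)O[CH2:2]1`. C2-C8 forms. C2-N5 breaks. N5-C6 rises to a double bond. C8-C6 drops to a single bond. What is left is a three-membered ring of oxygen, C2 and C8. The four reacting atoms form a ring of four at the transition state.

What is changed? Only the group on N5, amino in one case and methyl in the other. It sits directly on an atom that gives up a bond.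

The forecaster reasoned that two neighbouring nitrogen lone pairs repel each other and make the amino reactant less comfortable. It reasoned that the lone pair on N5 would then move toward C6 more willingly. The forecaster thought that the amino group could also feed the growing carbon-nitrogen double bond, while methyl was expected to offer nothing of that kind. With the rest of the framework identical, one would expect the amino member to have the lower barrier, by a moderate margin.

Now I need energies, and I fix the convention: barriers are counted from the reactant as the data set optimised it on its own; unless something else is named they are given in electronic energy, in the gas phase, at B3LYP-D3/TZVP. The energies are the RGD1 data set's own, at B3LYP-D3/TZVP; the set assigned each saddle point to its reaction with a trained classifier and reports no path followed from any of them at a DFT level; bond orders and charges are ours, at B3LYP-D3(BJ)/def2-SVP on the data set's geometries.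

On which member it is: the blind forecast that the amino member would have the lower barrier holds: the barrier in electronic energy at B3LYP-D3/TZVP in the gas phase (above the reactant as the data set optimised it on its own) for the methyl member, 65.2 kcal/mol, is higher than that for the amino member, 58.1 kcal/mol. The calculation gives the difference directly: the barrier in electronic energy at B3LYP-D3/TZVP in the gas phase (above the reactant as the data set optimised it on its own) of the amino member lies 7.1 kcal/mol below that of the methyl member.

Next I look at the saddle points. The changed group stands on N5. I take C2-N5 next. The calculation finds that C2-N5 at the transition state of the amino member, 2.42 Å, is shorter than that bond at the transition state of the methyl member, 2.47 Å. Then the new carbon-carbon bond: C8-C2 at the transition state of the methyl member, 1.99 Å, and C2-C8 at the transition state of the amino member, 1.98 Å, are about the same.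

How far has each bond come? For that I note that bond orders are Wiberg bond orders in the IAO basis, at B3LYP-D3(BJ)/def2-SVP on the data set's geometries. Within each picture: C2-N5 is further along than C2-C8 at the transition state of the amino member, and at the transition state of the methyl member, C2-N5 is further along than C8-C2. On the average of the two bonds, the mean share of their change in bond order that the two forming and breaking bonds have made at the transition state of the methyl member, 65%, and that at the transition state of the amino member, 65%, are about the same. On evenness, the synchronicity at the transition state of the methyl member, 0.78, and that at the transition state of the amino member, 0.79, are about the same. On position, the transition state is late in both members.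

Now the product side of each step. The calculation finds that the reaction energy in electronic energy at B3LYP-D3/TZVP in the gas phase (between the molecules of the two sides, each as the data set optimised it on its own) for the amino member, 5.4 kcal/mol, is lower than that for the methyl member, 12.3 kcal/mol.

That leaves the size of the gap: the blind forecast of 2.0 kcal/mol for the gap by which the amino member would lie below the other, both barriers taken in electronic energy at B3LYP-D3/TZVP in the gas phase (above the reactant as the data set optimised it on its own), came out 5.1 kcal/mol too small.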